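`CO[C:8](=O)[C@@:4]1(C)[CH:2]=[CH:1][C:5](N(C)C(C)=O)=[CH:3]1`

C4 is a ring carbon with four bonds to carbon: it bears a methyl group and the ester group, whose carbonyl carbon is C8. On one side of C4 lies C3, a ring carbon with one hydrogen, doubly bonded to C5. C5 bears the nitrogen of an amide group, and that nitrogen also holds a methyl and an acetyl group. On the other side of C4 lies C2, doubly bonded to C1, and C1 is joined to C5, which closes a five-membered ring.

The step as drawn is `CO[C:8](=O)[C@@:4]1(C)[CH:2]=[CH:1][C:5](N(C)C(C)=O)=[CH:3]1>>CO[C:8](=O)[C@H:3]1[C:4](C)=[CH:2][CH:1]=[C:5]1N(C)C(C)=O`. Comparing the two sides, C8-C3 forms and C8-C4 breaks. The double bonds move as well: C4-C2 rises to a double bond, C5-C1 rises to a double bond, C3-C5 drops to a single bond and C1-C2 drops to a single bond. The step drawn here, read from left to right, is a [1,5]-sigmatropic shift of an acyl group around a cyclopentadiene ring.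

What would a forecaster make of this from the structures alone? The forecaster pictured C8 bridging C3 and C4 in one transition state, with no intermediate. The making of C8-C3 and the breaking of C8-C4 should run together. The forecaster reasoned that a carbonyl carbon should migrate more easily than a saturated alkyl carbon because its empty antibonding orbital could accept electron density from the ring. The forecaster judged that the nitrogen on C5 would neither help nor hinder much. The forecaster reasoned that a downhill step would pull the transition state toward the reactant side but not far from the middle. The forecaster guessed a barrier height from that reasoning.

None of that is to be taken on trust, so to the calculation. Unless something else is named, an energy here is an electronic energy at B3LYP-D3(BJ)/def2-SVP in the gas phase, and a barrier is counted from the minimum at the reactant end of the path. The bond orders are of Wiberg's kind, in the IAO basis.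

Where does C8 stand between C4 and C3 on the climb? At 4% of the stretch of the path in which the bonds change the electronic energy at B3LYP-D3(BJ)/def2-SVP in the gas phase is 8.8 kcal/mol above the minimum at the reactant end of the path, with C8-C3 at 2.21 Å (bond order 0.07), C8-C4 at 1.57 Å (0.86).

Does C8 ever stop on its way from C4 to C3? The blind forecast that the path would run in one stage holds: the path runs in one stage.

Where does the transition state lie? The transition state lies at 52% of the stretch of the path in which the bonds change.

And how far have the bonds come at that point? The blind forecast that the transition state would be central holds: judged by how far the bond changes have come at the transition state, 50% on average (under 40% early, over 60% late), the transition state is central; the per cent of the stretch says where it lies on the way, which is another measure.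

Do C8-C3 and C8-C4 keep pace, or does one run ahead? The blind forecast that the two bonds would change together along the path holds: along the path C8-C3 and C8-C4 change together.

Each bond alone, then: where is it half changed? C8-C3 is half changed at 52% of the stretch of the path in which the bonds change, and C8-C4 is half changed at 52% of that stretch.

How high is the pass that C8 must cross? The calculation arrives at a barrier of 29.6 kcal/mol in electronic energy above the minimum at the reactant end of the path at ωB97M-V/def2-TZVP//B3LYP-D3(BJ)/def2-SVP in the gas phase. Beside it stands a barrier of 26.5 kcal/mol in electronic energy above the minimum at the reactant end of the path at B3LYP-D3(BJ)/def2-SVP in the gas phase. The blind forecast of 27.0 kcal/mol for the barrier in electronic energy above the minimum at the reactant end of the path at B3LYP-D3(BJ)/def2-SVP in the gas phase came out 0.5 kcal/mol too high, which counts as a hit.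

Past the pass, which of C3 and C4 holds C8? At 73% of the stretch of the path in which the bonds change the electronic energy at B3LYP-D3(BJ)/def2-SVP in the gas phase is 17.6 kcal/mol above the minimum at the reactant end of the path, with C8-C3 at 1.63 Å (bond order 0.78), C8-C4 at 2.03 Å (0.18). The point at 73% of that stretch is not the path's end: its energy stands 26.1 kcal/mol above the minimum at the product end of the path. The step comes out with a reaction energy of -8.5 kcal/mol in electronic energy between the minima at the two ends of the path at B3LYP-D3(BJ)/def2-SVP in the gas phase.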